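Two alkynes are set against the same partner, `[CH2:4]=[N+:9]=[N-:3]`, whose C4 end and N3 end add across the triple bond. One reaction is `[CH2:4]=[N+:9]=[N-:3].Fc1ccc([C:5]#[CH:6])cc1>>Fc1ccc([C:5]2=[CH:6][CH2:4][N:9]=[N:3]2)cc1`, and the other is `[CH2:4]=[N+:9]=[N-:3].COC[C:5]#[CH:6]>>COC[C:5]1=[CH:6][CH2:4][N:9]=[N:3]1`. In both, C4-C6 and N3-C5 form, and the product holds a five-membered ring with C5 and C6 joined by a double bond. As drawn, C4-N9 drops to a single bond. C6 carries a hydrogen in both alkynes, and the one change stands on C5, an atom that gains a bond. In `[CH:6]#[C:5]c1ccc(F)cc1` a 4-fluorophenyl ring is bonded to C5, with the fluorine para to that link. In `[CH:6]#[C:5]COC` C5 carries the methoxymethyl group, whose saturated carbon stands between C5 and the ether oxygen.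

The forecaster reasoned that the barrier would depend mostly on how low the empty orbital of the alkyne lay. It reasoned that conjugation with the aryl ring would lower that orbital. It reasoned that the para fluorine would nudge it lower still. The forecaster expected conjugation to stabilize the partial charge developing at C5. The methoxymethyl group was expected to leave the alkyne like an ordinary alkyl-substituted alkyne. Its inductive pull through one saturated carbon was expected to be weak. The forecaster concluded that the barrier of the 4-fluorophenyl member would lie below that of the other member.

Unless something else is named, barriers are counted from the separated molecules and given in electronic energy, in the gas phase, at ωB97M-V/def2-TZVP//B3LYP-D3(BJ)/def2-SVP. On the order of the two members, the blind forecast that the 4-fluorophenyl member would have the lower barrier does not hold: the barrier in electronic energy above the separated molecules at ωB97M-V/def2-TZVP//B3LYP-D3(BJ)/def2-SVP in the gas phase for the methoxymethyl member, 14.7 kcal/mol, is lower than that for the 4-fluorophenyl member, 17.1 kcal/mol. As for the size of the difference, the blind forecast of 2.5 kcal/mol for the gap by which the 4-fluorophenyl member would lie below the other, both barriers taken in electronic energy above the separated molecules at ωB97M-V/def2-TZVP//B3LYP-D3(BJ)/def2-SVP in the gas phase, came out 4.9 kcal/mol too large. In the calculation, the barrier in electronic energy above the separated molecules at ωB97M-V/def2-TZVP//B3LYP-D3(BJ)/def2-SVP in the gas phase of the 4-fluorophenyl member lies 2.4 kcal/mol above that of the methoxymethyl member.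

The transition state of each member holds the reacting atoms in a ring of five atoms. The varied group stands on C5. The bonds to ask about next are N3-C5, at that carbon, and then C4-C6. The bond orders are of Wiberg's kind, in the IAO basis, at B3LYP-D3(BJ)/def2-SVP. For the progress of these bonds, the two members are about the same in the mean share of their change in bond order that the two forming bonds have made, the share of its change in bond order that C4-C6 has made and the share of its change in bond order that N3-C5 has made, all at the transition state. At the transition state of the 4-fluorophenyl member, N3-C5 is less advanced than C4-C6. The evenness of the two forming bonds appears in one further quantity: the synchronicity at the transition state of the 4-fluorophenyl member, 0.69, is smaller than that at the transition state of the methoxymethyl member, 0.79. On the position along the path, the transition state is early in both members. At the product end of the step, the reaction energy in electronic energy between the separate, relaxed molecules of the two sides at ωB97M-V/def2-TZVP//B3LYP-D3(BJ)/def2-SVP in the gas phase for the methoxymethyl member, -58.9 kcal/mol, is lower than that for the 4-fluorophenyl member, -57.8 kcal/mol. For the geometry's own level, the barrier in electronic energy above the separated molecules at B3LYP-D3(BJ)/def2-SVP in the gas phase for the 4-fluorophenyl member, 13.1 kcal/mol, is higher than that for the methoxymethyl member, 11.3 kcal/mol.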